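`C[C:7]#[C:9][C@H:2](c1cccc(F)c1)[O:8][CH:6]=[CH2:4]`

C2 carries a hydrogen and a fluorophenyl ring, and it is bonded to O8 and to the alkyne carbon C9. C7, the other alkyne carbon, bears a methyl group. O8 also holds a vinyl group through C6, and C4 is the methylene end of that vinyl group. The reaction as drawn is `C[C:7]#[C:9][C@H:2](c1cccc(F)c1)[O:8][CH:6]=[CH2:4]>>C[C:7]([CH2:4][CH:6]=[O:8])=[C:9]=[CH:2]c1cccc(F)c1`. In it C4-C7 forms and O8-C2 breaks, while C6-O8 and C2-C9 rise to double bonds, C7-C9 drops from a triple to a double bond and C4-C6 drops to a single bond.

As drawn, from left to right, this step is a propargyl Claisen-type [3,3]-sigmatropic rearrangement to an allene. In the computed transition state, the group on the carbon losing its bond to oxygen is pseudo-axial: seen along the breaking bond, it lies nearer than that carbon's hydrogen to the carbon beyond the oxygen; the pseudo-equatorial arrangement was not computed, so this barrier is that of the pseudo-axial arrangement alone and is not shown to be the reaction's lowest.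

What should happen, judging from these structures alone? One would expect the vinyl end C4 to attack C7 while O8-C2 gives way, and the path should run in a single stage with no intermediate. The forecaster reasoned that the ring on C2 would delocalize positive charge as O8-C2 stretched, and that O8 would gain negative charge as the carbonyl formed. Such polarization should favour a transition state with O8-C2 already elongated and C4-C7 still long. Cleavage of O8-C2 should therefore lead the making of C4-C7. The forecaster judged that the strong exothermicity would pull the transition state toward the reactant side, and it judged that the demands of the cyclic array would keep it central. The forecaster reasoned that the alkyne would raise the barrier and that the aryl group on C2 would lower it.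

Energies are given in electronic energy at B3LYP-D3(BJ)/def2-SVP in the gas phase, unless something else is named, and a barrier is counted from the minimum at the reactant end of the path. The bond orders are of Wiberg's kind, in the IAO basis.

Two bonds are the ones to watch along the path, C4-C7 and O8-C2. At 25% of the stretch of the path in which the bonds change the electronic energy at B3LYP-D3(BJ)/def2-SVP in the gas phase is 21.0 kcal/mol above the minimum at the reactant end of the path, with C4-C7 at 2.58 Å (bond order 0.11), O8-C2 at 1.79 Å (0.58).

Where does the transition state lie? The transition state lies at 39% of the stretch of the path in which the bonds change. The blind forecast that the transition state would be central does not hold: judged by how far the bond changes have come, the transition state is early.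

How high does the transition state stand? The calculation gives a 30.3 kcal/mol barrier in electronic energy above the minimum at the reactant end of the path at ωB97M-V/def2-TZVP//B3LYP-D3(BJ)/def2-SVP in the gas phase. Beside it stands a 23.1 kcal/mol barrier in electronic energy above the minimum at the reactant end of the path at B3LYP-D3(BJ)/def2-SVP in the gas phase. The blind forecast of 28.0 kcal/mol for the barrier in electronic energy above the minimum at the reactant end of the path at B3LYP-D3(BJ)/def2-SVP in the gas phase came out 4.9 kcal/mol too high.

Do C4-C7 and O8-C2 change together or one after the other? O8-C2 reaches half of its change at 33% of the stretch of the path in which the bonds change, and C4-C7 reaches half of its change at 60% of that stretch. On the sequence of these two bonds, the blind forecast that O8-C2 would change before C4-C7 along the path holds: along the path C4-C7 lags behind O8-C2.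

How many stages does the path have? The forecast that the path would run in one stage holds: the path has a single stage.

Now C4-C7 and O8-C2 once more. At 96% of the stretch of the path in which the bonds change the electronic energy at B3LYP-D3(BJ)/def2-SVP in the gas phase is 8.9 kcal/mol below the minimum at the reactant end of the path, with C4-C7 at 1.63 Å (bond order 0.89), O8-C2 at 2.40 Å (0.03). At 96% of that stretch the path is not yet at its end: the energy there lies 16.0 kcal/mol above the minimum at the product end of the path. The step has a reaction energy of -24.9 kcal/mol in electronic energy between the minima at the two ends of the path at B3LYP-D3(BJ)/def2-SVP in the gas phase.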